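`COC(=O)C[n:8]1[n:5][n:6][c:4](C(F)(F)F)[n:2]1`

Start with the groups on the reacting atoms: a trifluoromethyl group sits on C4, and on N8 sits a methylene group that carries a methyl ester, as you can read off `COC(=O)C[n:8]1[n:5][n:6][c:4](C(F)(F)F)[n:2]1>>COC(=O)C[N-:8][N+:2]#[C:4]C(F)(F)F.[N:5]#[N:6]`. The step drawn here, read from left to right, is a loss of dinitrogen from a 2,5-disubstituted tetrazole to a nitrile imine. What does the ring look like? It has five atoms, in the order N8, N5, N6, C4, N2 and back to N8: four nitrogens and one carbon. N8 is bonded to N5 and to N2 and is the one nitrogen with a substituent. C4 is bonded to N6 and to N2. N2, N5 and N6 carry no group at all. Which bonds break? Two of them: C4-N6 breaks and N8-N5 breaks. Where do they lie? Look at the pair N5 and N6: these two bonds are the ones that tie that pair to the rest of the ring, one at each end. Once both are broken, N5 and N6 stand apart from the other atoms as a molecule of dinitrogen, and N5-N6 is drawn there as a triple bond. Does any bond form between atoms that were apart in the reactant? None does: every bond in the two products already joins the same atoms in the tetrazole. What is new in the organic product? The ring is gone, and an open chain runs from N8 through N2 to C4. C4-N2 is drawn as a triple bond, N2 bears a formal positive charge, and N8 bears a formal negative charge. The ester group and the trifluoromethyl group stand as they did in the reactant, and the methylene group stays on N8. Counted from the reactant at its lowest located minimum: electronic energies, gas phase, geometries from B3LYP-D3(BJ)/def2-SVP throughout. This step's barrier reads 43.2 kcal/mol at B3LYP-D3(BJ)/def2-SVP and 39.9 kcal/mol at B3LYP-D3(BJ)/def2-TZVP, a move by -3.3 kcal/mol. Eight of ten of the 125 steps of its class computed alike show a move between -3.8 kcal/mol and -3.2 kcal/mol, with a median of -3.5 kcal/mol: this step lies inside that span. A next step of this class computed alike: its barrier at B3LYP-D3(BJ)/def2-SVP plus the class's median, give or take 0.3 kcal/mol, is what to expect at B3LYP-D3(BJ)/def2-TZVP: it held in eight of ten or more of these steps. For this step too the sum came within the allowance: 39.7 kcal/mol, 0.2 kcal/mol from its barrier at B3LYP-D3(BJ)/def2-TZVP.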